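Before any number, what stands on the reacting atoms? The step as drawn is `C[N+:8](=[CH2:6])[N-:4]C(=O)C(F)(F)F.FC(F)(F)OC[C:1]#[CH:9]>>C[N:8]1[CH2:6][CH:9]=[C:1](COC(F)(F)F)[N:4]1C(=O)C(F)(F)F`. In `[CH2:6]=[N+:8](C)[N-:4]C(=O)C(F)(F)F`, C6 is a methylene end doubly bonded to N8, and N8 carries the positive charge and a methyl group. N4 carries the negative charge and a trifluoroacetyl group. In `[CH:9]#[C:1]COC(F)(F)F`, C9 is the terminal alkyne carbon with its hydrogen, and C1 bears a methylene group that leads through an oxygen to a trifluoromethyl group. As drawn, from left to right, this step is a 1,3-dipolar cycloaddition of an azomethine imine to an alkyne. Two bonds must form, C6-C9 and N4-C1, and these close a five-membered ring. C6-N8 drops to a single bond, and C9-C1, drawn triple, stands double in the product.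

The saddle point and the minima on both sides were optimised at B3LYP-D3(BJ)/def2-SVP, and every other level here is a single point on those geometries. What has to be known? How high is the barrier at the geometry's own level, what does each other level give, and how far does each number stand from that one?

Unless something else is named, barriers are counted from the separated molecules and given in electronic energy, in the gas phase, at B3LYP-D3(BJ)/def2-SVP. The geometry's own level gives a barrier of 2.7 kcal/mol above the separated molecules, in electronic energy at B3LYP-D3(BJ)/def2-SVP in the gas phase. One single point brings a barrier of 9.8 kcal/mol above the separated molecules, in electronic energy at B3LYP/6-31G(d)//B3LYP-D3(BJ)/def2-SVP in the gas phase. Another brings a barrier of 1.0 kcal/mol above the separated molecules, in electronic energy at B3LYP-D3(BJ)/6-31G(d)//B3LYP-D3(BJ)/def2-SVP in the gas phase. With the complex of the two partners as the zero, the same level has a barrier of 12.9 kcal/mol above the complex of the two partners, in electronic energy at B3LYP-D3(BJ)/6-31G(d)//B3LYP-D3(BJ)/def2-SVP in the gas phase. One caution: in a basis of this size each partner borrows the other's basis functions once the two are close, which lowers the complex and the transition state by a few kcal/mol against the separated molecules (basis-set superposition). Two levels remain to be asked. The first of them brings a barrier of 7.9 kcal/mol above the separated molecules, in electronic energy at M06-2X/6-311+G(d,p)//B3LYP-D3(BJ)/def2-SVP in the gas phase. The last brings a barrier of 6.0 kcal/mol above the separated molecules, in electronic energy at ωB97X-D/def2-SVP//B3LYP-D3(BJ)/def2-SVP in the gas phase.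

And the far end of the path, with the ring closed? The geometry's own level comes out with a -64.6 kcal/mol reaction energy between the separate, relaxed molecules of the two sides, in electronic energy at B3LYP-D3(BJ)/def2-SVP in the gas phase. The next two levels bring a -56.5 kcal/mol reaction energy between the separate, relaxed molecules of the two sides, in electronic energy at B3LYP/6-31G(d)//B3LYP-D3(BJ)/def2-SVP in the gas phase and a -65.0 kcal/mol reaction energy between the separate, relaxed molecules of the two sides, in electronic energy at B3LYP-D3(BJ)/6-31G(d)//B3LYP-D3(BJ)/def2-SVP in the gas phase. The remaining two bring a -61.2 kcal/mol reaction energy between the separate, relaxed molecules of the two sides, in electronic energy at M06-2X/6-311+G(d,p)//B3LYP-D3(BJ)/def2-SVP in the gas phase and a -70.8 kcal/mol reaction energy between the separate, relaxed molecules of the two sides, in electronic energy at ωB97X-D/def2-SVP//B3LYP-D3(BJ)/def2-SVP in the gas phase.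

One question is still open: how large is each gap in the barrier, measured from the geometry's own level? Taking the levels in the same order, from B3LYP-D3(BJ)/def2-SVP to B3LYP/6-31G(d)//B3LYP-D3(BJ)/def2-SVP the barrier, counted from the separated molecules, rises by 7.1 kcal/mol; both barriers are in electronic energy in the gas phase. Next, from B3LYP-D3(BJ)/def2-SVP to B3LYP-D3(BJ)/6-31G(d)//B3LYP-D3(BJ)/def2-SVP the barrier, counted from the separated molecules, falls by 1.7 kcal/mol; both barriers are in electronic energy in the gas phase. Then, from B3LYP-D3(BJ)/def2-SVP to M06-2X/6-311+G(d,p)//B3LYP-D3(BJ)/def2-SVP the barrier, counted from the separated molecules, rises by 5.2 kcal/mol; both barriers are in electronic energy in the gas phase. Finally, from B3LYP-D3(BJ)/def2-SVP to ωB97X-D/def2-SVP//B3LYP-D3(BJ)/def2-SVP the barrier, counted from the separated molecules, rises by 3.3 kcal/mol; both barriers are in electronic energy in the gas phase.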